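`CN(Cc1ccccc1)Cc1ccccc1[C:4](C)=[O:1].[IrH+:5]1<-2<-3<-4<-5(<-[c]6(C)[c-]2([c]5(C)[c]4(C)[c]63C)C)<-[NH2:3]CC[N:7]1S(=O)(c1ccc(C)cc1)=O>>CN(Cc1ccccc1)Cc1ccccc1[C@H:4](C)[OH:1].[Ir+:5]<-1<-2<-3<-45([N:7](CC[NH:3]5)S(c5ccc(cc5)C)(=O)=O)<-[c]5(C)[c]1(C)[c-]4(C)[c]2(C)[c]35C`. The drawing opens at a tertiary amine that bears a methyl group and a benzyl group; a further methylene links that nitrogen to a benzene ring, and the neighbouring ring carbon carries the ketone carbon C4, with its methyl group and O1. In the partner, a para-tolyl ring leads through a sulfonyl group to N7, an ethylene bridge joins N7 to N3, which carries H3 and a further hydrogen, and both nitrogens are attached to Ir5, which also holds H5. The neural network potential OrbMol v2 provided energies and structures. Arrows mark ligand atoms that lend electrons to the metal, and neighbouring carbons with arrows are held side-on as one unit. The ligands of Ir5 at the start include pentamethylcyclopentadienyl and a tosylated ethylenediamine, and the whole is neutral, as the charges drawn on the metal and on its ring cancel. What happens here is the reduction of a carbonyl group by an iridium hydride and the amine bound beside it. As the drawing has it, C4-H5 and O1-H3 form, and Ir5-H5 and N3-H3 break. The end structure accordingly shows a secondary alcohol with C4 as a stereocentre, while N3 and N7 stay attached to Ir5 and the ethylene bridge still closes a ring through the metal.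

How do the partners lie before and after the step? At the start and at the end the two drawn molecules form one complex. Which face of the ketone takes the hydrogen from the metal? The aromatic ring on C4 points away from the ring ligand of Ir5, and the opposite arrangement was not computed. How far has each travelling hydrogen gone at the transition state? At the saddle point the hydride lies nearer to carbon than to the metal but still bridges both, and the proton is on the move.

Among the breaking bonds, Ir5-H5 moves from 1.60 Å in the reactant form to 1.97 Å at the saddle, and N3-H3 goes from 1.02 Å in the reactant form to 1.13 Å in the transition structure. Among the new bonds, at the transition state C4-H5 is 1.24 Å, in the product form 1.10 Å, and in the product form O1-H3 measures 0.98 Å. No length is given for O1-H3 at the saddle point, where the method is less certain. In the reactant form O1-C4 is 1.22 Å, at the saddle point 1.32 Å, in the product form 1.42 Å. Around the metal, Ir5-N3 goes from 2.15 Å through 2.10 Å in the transition state to 1.96 Å, and Ir5-N7 stands at 2.11 Å at the saddle point, against 2.13 Å in the reactant form and 2.05 Å in the product form. At the saddle point the angle Ir5-H5-C4 comes to 151°, and the angle N3-H3-O1 measures 167° at the saddle point.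

OrbMol v2 was fitted to ωB97M-V/def2-TZVPD, and a small network taught at that level on similar steps corrected the electronic energies. Zero-point energy is left out of the electronic energies. Barriers count from the first minimum, in gas-phase electronic energy. The step crosses a barrier that comes to 22.6 kcal/mol. The barrier is counted from one arrangement and conformer of the partners, and a lower one is not ruled out. The step ends 1.6 kcal/mol above its start, and the saddle point presents a barrier that comes to 21.0 kcal/mol for the way back. The other steps of the cycle were not calculated.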